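Reacting carbons first, reading `CC(=O)O[C@H]1C(C)(C)[C@H:1]2[N:7]=[N:8][C@@H:6]1[CH:4]=[N:3]2>>CC(=O)O[C@H]1C(C)(C)[CH:1]=[N:3][CH:4]=[CH:6]1.[N:8]#[N:7]` as drawn: C1 and C6 are the two bridgeheads of the bicycle, each bearing one hydrogen. The carbon next to C1 carries two methyl groups, and the carbon next to C6 carries the acetoxy group. The step drawn here, read from left to right, is a retro-Diels-Alder loss of dinitrogen from the bicyclic adduct of an azine and an alkene. In the reactant, three two-atom bridges run between C1 and C6: N7 and N8, double-bonded to each other; N3 and C4, double-bonded to each other; and the two saturated carbons with their methyl and acetoxy groups. C1 is bonded to N7 and N3, and C6 to N8 and C4. Two bonds break, C6-N8 and N7-C1, and N7 and N8 leave as `[N:8]#[N:7]`, where N8-N7 rises to a triple bond. What remains is `CC(=O)O[C@@H]1[CH:6]=[CH:4][N:3]=[CH:1]C1(C)C`, a six-membered ring. In it, C1-N3 rises to a double bond, C6-C4 rises to a double bond and N3-C4 drops to a single bond. C1 and C6 are now each bonded to three atoms. Both barriers are electronic energies in the gas phase, counted from the reactant at its lowest located minimum, on geometries from B3LYP-D3(BJ)/def2-SVP. From B3LYP-D3(BJ)/def2-SVP to B3LYP-D3(BJ)/def2-TZVP this step's barrier goes from 6.6 kcal/mol to 5.2 kcal/mol: by -1.4 kcal/mol. Of its class 376 steps are computed alike: for them that move has a median of -1.3 kcal/mol, and eight of ten lie between -1.5 kcal/mol and -1.1 kcal/mol: this step lies inside that span. For a next step computed alike expect the barrier at B3LYP-D3(BJ)/def2-TZVP within 0.2 kcal/mol of its barrier at B3LYP-D3(BJ)/def2-SVP plus the class's median: it held in eight of ten or more of these steps. Taken as it is, this step's barrier at B3LYP-D3(BJ)/def2-SVP misses the one at B3LYP-D3(BJ)/def2-TZVP by 1.4 kcal/mol; the sum with the median, 5.3 kcal/mol, is 0.1 kcal/mol off, within the allowance. This step does not belong to the 376 steps counted.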